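`Fc1c(F)c(F)c([C@H:8]2[CH2:5][C:4](c3ccccc3)=[N:2]2)c(F)c1F`

Which bonds have to be made and broken, then, among C5, C8, N2 and C4 in `Fc1c(F)c(F)c([C@H:8]2[CH2:5][C:4](c3ccccc3)=[N:2]2)c(F)c1F>>Fc1c(F)c(F)c(/[CH:8]=[N:2]/[C:4](c2ccccc2)=[CH2:5])c(F)c1F`? The step drawn here, read from left to right, is a four-electron ring opening of a 1-azetine. You can read the answer straight off the drawing. C5-C8 breaks. C5-C4 rises to a double bond, N2-C8 rises to a double bond, and C4-N2 drops to a single bond. Do you see a connection between two atoms that were apart on the left? There is none: every pair joined in the product is already joined in the reactant.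

Now, what is the reactant? It is a four-membered ring. Walk round it and you meet N2, C4, C5 and C8, and then you are back at N2. The one double bond of this ring is the one between C4 and N2.

What sits on each of these atoms? N2 carries nothing beyond its two ring neighbours. C4 bears a plain phenyl group. C5 is a methylene group with its two hydrogens. C8 is the stereocentre of the molecule: it bears one hydrogen and a pentafluorophenyl group, with fluorine on all five free positions of that aryl ring.

And the product? It is an open chain in which a double bond joins C5 to C4 and another joins N2 to C8, with C4 and N2 linked by a single bond. C5 is now a terminal methylene end, C4 keeps its phenyl group, and C8 keeps its hydrogen and its aryl group, with the N2-C8 double bond drawn E.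

Barriers from the reactant at its lowest located minimum, in electronic energy, in the gas phase, on geometries optimised at B3LYP-D3(BJ)/def2-SVP. At B3LYP/def2-SVP this step's barrier is 29.8 kcal/mol, at B3LYP-D3(BJ)/def2-SVP 29.9 kcal/mol: a move by +0.1 kcal/mol. Of its class 328 steps are computed alike: for them that move has a median of -0.3 kcal/mol, and eight of ten lie between -1.3 kcal/mol and +0.3 kcal/mol: this step lies inside that span. The class's median move, -0.3 kcal/mol, is small: what counts on a next step of this class computed alike is the allowance: the barrier at B3LYP/def2-SVP with the median added came within 1.0 kcal/mol of the barrier at B3LYP-D3(BJ)/def2-SVP in eight of ten or more of these steps. On this step itself 29.8 kcal/mol with the median added gives 29.5 kcal/mol, 0.4 kcal/mol from the 29.9 kcal/mol at B3LYP-D3(BJ)/def2-SVP: within that allowance.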